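The bonds to be made and broken are read from the labelled atoms of `CO[C:7]([C:4](=[OH+])[C:6](Cl)=[CH2:5])=[CH2:8]>>CO[C:7]1=[C:4](O)[C+:6](Cl)[CH2:5][CH2:8]1`. The step drawn here, read from left to right, is a Nazarov cyclisation. One new bond has to be made, C5-C8, between the two methylene ends of the reactant. No atom leaves the skeleton. Two of the other bonds whose change the drawing shows are the carbon-carbon double bonds of the reactant: C5-C6 drops to a single bond, and C7-C8 drops to a single bond in the same step, while C4-C7 rises to a double bond and the carbon-oxygen bond at C4 drops to a single bond.

The reactant `[CH2:5]=[C:6](Cl)[C:4](=[OH+])[C:7](=[CH2:8])OC` is an open-chain cation with a backbone of five carbons, running C8, C7, C4, C6, C5, with C4 in the middle. C4 is a carbonyl carbon whose oxygen bears one hydrogen and, as drawn, the positive charge. Each neighbour of C4 is an alkene carbon. C7 bears a methoxy group and is doubly bonded to the methylene end C8; C6 bears a chlorine atom and is doubly bonded to the methylene end C5. C5 and C8, the two atoms that become bonded, each carry two hydrogens and no other substituent.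

The product `CO[C:7]1=[C:4](O)[C+:6](Cl)[CH2:5][CH2:8]1` is an isomer of the reactant and holds a five-membered carbon ring, closed by the new C5-C8 bond. The formal positive charge now stands on C6, beside its chlorine atom. The oxygen on C4 is a neutral hydroxy group, and the one double bond of the ring joins the hydroxy-bearing carbon to the methoxy-bearing carbon.

Counted from the reactant at its lowest located minimum: electronic energies, gas phase, geometries from B3LYP-D3(BJ)/def2-SVP throughout. -1.7 kcal/mol: by so much this step's barrier moves from B3LYP-D3(BJ)/def2-SVP, 15.2 kcal/mol, to B3LYP-D3(BJ)/def2-TZVP, 13.5 kcal/mol. Over 130 steps of the class, computed alike, that change has a median of -0.4 kcal/mol; its middle eight tenths run from -1.5 kcal/mol to +0.2 kcal/mol: this step lies under the lower end of that span. The class's median move, -0.4 kcal/mol, is small: what counts on a next step of this class computed alike is the allowance: the barrier at B3LYP-D3(BJ)/def2-SVP with the median added came within 1.1 kcal/mol of the barrier at B3LYP-D3(BJ)/def2-TZVP in eight of ten or more of these steps. On this step itself 15.2 kcal/mol with the median added gives 14.8 kcal/mol, 1.3 kcal/mol from the 13.5 kcal/mol at B3LYP-D3(BJ)/def2-TZVP: outside that allowance; with nothing added the two barriers lie 1.7 kcal/mol apart; this step is one of the 130 steps counted.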